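`CC/[N:4]=[C:2](\C)[O:1][C:9](=O)c1ccc([N+](=O)[O-])cc1`

A: N4 carries an ethyl group and is double-bonded to C2. C2 carries a methyl group and O1. O1 is bonded to C9, a carbonyl carbon, and C9 also carries a benzene ring with a nitro group at the opposite position. As drawn, the step is `CC/[N:4]=[C:2](\C)[O:1][C:9](=O)c1ccc([N+](=O)[O-])cc1>>CC[N:4]([C:2](C)=[O:1])[C:9](=O)c1ccc([N+](=O)[O-])cc1`.

B: And on the right-hand side?

A: N4 now carries the ethyl group, C2 and C9. C2 keeps its methyl group and has O1 as a carbonyl oxygen. C9 keeps its ring with the nitro group.

B: Which bonds have to change?

A: N4-C9 forms and O1-C9 breaks. C2-O1 rises to a double bond, and C2-N4 drops to a single bond.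

A: As drawn, from left to right, this step is a Mumm rearrangement.

B: Where were the structures optimised, and what is open?

A: The saddle point and the minima on both sides were optimised at B3LYP-D3(BJ)/def2-SVP, and every other level here is a single point on those geometries. Two questions stay open. How high is the barrier to moving C9 from O1 to N4? And how far does that number differ from level to level?

B: Take the differences before the barriers themselves.

A: Unless the sentence names something else, read every energy as electronic energy at B3LYP-D3(BJ)/def2-SVP in the gas phase and every barrier as measured from the reactant at its lowest located minimum. From B3LYP-D3(BJ)/def2-SVP to B3LYP/6-31G(d)//B3LYP-D3(BJ)/def2-SVP the barrier, counted from the reactant at its lowest located minimum, rises by 2.3 kcal/mol; both barriers are in electronic energy in the gas phase.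

B: And the next level, with the other basis set?

A: From B3LYP-D3(BJ)/def2-SVP to B3LYP/def2-SVP//B3LYP-D3(BJ)/def2-SVP the barrier, counted from the reactant at its lowest located minimum, rises by 2.2 kcal/mol; both barriers are in electronic energy in the gas phase.

B: Now keep the geometry's own functional and change the basis set.

A: From B3LYP-D3(BJ)/def2-SVP to B3LYP-D3(BJ)/def2-TZVP//B3LYP-D3(BJ)/def2-SVP the barrier, counted from the reactant at its lowest located minimum, moves by 0.0 kcal/mol: the two values count as about the same; both barriers are in electronic energy in the gas phase.

B: That leaves two other functionals.

A: From B3LYP-D3(BJ)/def2-SVP to M06-2X/6-31G(d)//B3LYP-D3(BJ)/def2-SVP the barrier, counted from the reactant at its lowest located minimum, rises by 4.1 kcal/mol; both barriers are in electronic energy in the gas phase.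

B: And the remaining level?

A: From B3LYP-D3(BJ)/def2-SVP to PBE0-D3(BJ)/def2-SVP//B3LYP-D3(BJ)/def2-SVP the barrier, counted from the reactant at its lowest located minimum, falls by 1.5 kcal/mol; both barriers are in electronic energy in the gas phase.

B: How high is the barrier itself at each of them?

A: In the calculation, with the saddle point and the minima on both sides kept as optimised at B3LYP-D3(BJ)/def2-SVP, the barrier in electronic energy above the reactant at its lowest located minimum in the gas phase comes to 19.6 kcal/mol at B3LYP-D3(BJ)/def2-SVP, 21.9 kcal/mol at B3LYP/6-31G(d), 21.8 kcal/mol at B3LYP/def2-SVP, 19.6 kcal/mol at B3LYP-D3(BJ)/def2-TZVP, 23.7 kcal/mol at M06-2X/6-31G(d) and 18.1 kcal/mol at PBE0-D3(BJ)/def2-SVP.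

B: Now the reaction energies. What separates the product from the reactant?

A: The calculation gives the step a -15.0 kcal/mol reaction energy in electronic energy between the reactant and the product, each at its lowest located minimum at B3LYP-D3(BJ)/def2-SVP in the gas phase. On those same geometries, the single points give a -10.1 kcal/mol reaction energy in electronic energy between the reactant and the product, each at its lowest located minimum at B3LYP/6-31G(d)//B3LYP-D3(BJ)/def2-SVP in the gas phase, and beside it stands a -11.5 kcal/mol reaction energy in electronic energy between the reactant and the product, each at its lowest located minimum at B3LYP/def2-SVP//B3LYP-D3(BJ)/def2-SVP in the gas phase.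

B: And the remaining levels?

A: Next come a -13.4 kcal/mol reaction energy in electronic energy between the reactant and the product, each at its lowest located minimum at B3LYP-D3(BJ)/def2-TZVP//B3LYP-D3(BJ)/def2-SVP in the gas phase and a -12.7 kcal/mol reaction energy in electronic energy between the reactant and the product, each at its lowest located minimum at M06-2X/6-31G(d)//B3LYP-D3(BJ)/def2-SVP in the gas phase. Finally there is a -15.6 kcal/mol reaction energy in electronic energy between the reactant and the product, each at its lowest located minimum at PBE0-D3(BJ)/def2-SVP//B3LYP-D3(BJ)/def2-SVP in the gas phase.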